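In `CCC[C:4]#[C:3][C@@H:1](C)[O:9][S:2]C>>CCC[C:4](=[C:3]=[CH:1]C)[S@@:2](C)=[O:9]`, the C4-S2 bond forms and the C1-O9 bond breaks. As drawn, from left to right, this step is a [2,3]-sigmatropic rearrangement of a propargylic sulfenate to an allenyl sulfoxide. Take the left side of the arrow. S2 carries a methyl group and is tied to the chain through O9. O9 sits on C1, which carries a methyl group of its own and is joined to C3 of the triple bond C3-C4. C4 carries a propyl group. On the right side, S2 sits on C4 and keeps its methyl group, O9 is bound to S2 alone, and C1, C3 and C4 make up the allene. C3-C1 rises to a double bond, O9-S2 rises to a double bond, and C4-C3 drops to a double bond. The five atoms C1, C3, C4, S2 and O9 form the ring of the transition state.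

A synthetic chemist wants three things from this. How high is the climb to that transition state? How much does that height depend on the method used? And where does the step end, relative to where it began?

For the energies that answer these, what follows is electronic energy at ωB97M-V/def2-TZVP on geometries from B3LYP-D3(BJ)/def2-SVP in the gas phase, with each barrier counted from the reactant at its lowest located minimum, wherever nothing else is named. The calculation gives this step a 22.9 kcal/mol barrier at ωB97M-V/def2-TZVP//B3LYP-D3(BJ)/def2-SVP in the gas phase, in electronic energy, above the reactant at its lowest located minimum.

That figure belongs to one method, and the same optimised structures can be scored with others. Side by side, the barrier in electronic energy above the reactant at its lowest located minimum in the gas phase, always with the saddle point and the minima on both sides as optimised at B3LYP-D3(BJ)/def2-SVP, comes to 21.7 kcal/mol at B3LYP-D3(BJ)/def2-SVP, 26.0 kcal/mol at ωB97X-D/6-311+G(d,p), 22.6 kcal/mol at ωB97X-D/def2-TZVP and 22.9 kcal/mol at ωB97M-V/def2-TZVP. Each of the scores can be held against the method that produced the geometries. Going from B3LYP-D3(BJ)/def2-SVP to ωB97X-D/6-311+G(d,p)//B3LYP-D3(BJ)/def2-SVP, in electronic energy in the gas phase, raises the barrier, counted from the reactant at its lowest located minimum, by 4.3 kcal/mol. The second comparison runs the same way: going from B3LYP-D3(BJ)/def2-SVP to ωB97X-D/def2-TZVP//B3LYP-D3(BJ)/def2-SVP, in electronic energy in the gas phase, moves the barrier, counted from the reactant at its lowest located minimum, by 0.9 kcal/mol: the two values count as about the same.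

A chemist also has to pick a solvent. What does a continuum around the molecule do to the barrier? Two solvents are on hand, with two models for each. The barrier, counted from the reactant at its lowest located minimum, moves by 0.6 kcal/mol on the way from the gas phase into a conductor-like polarizable continuum model of acetonitrile, at B3LYP-D3(BJ)/def2-SVP, in electronic energy: the two values count as about the same. Then, the barrier, counted from the reactant at its lowest located minimum, moves by 0.4 kcal/mol on the way from the gas phase into the SMD (solvation model based on density) continuum model of acetonitrile, at B3LYP-D3(BJ)/def2-SVP, in electronic energy: the two values count as about the same. The other solvent comes next: the barrier, counted from the reactant at its lowest located minimum, moves by 0.3 kcal/mol on the way from the gas phase into a conductor-like polarizable continuum model of toluene, at B3LYP-D3(BJ)/def2-SVP, in electronic energy: the two values count as about the same. Its second model completes the set: the barrier, counted from the reactant at its lowest located minimum, moves by 0.1 kcal/mol on the way from the gas phase into the SMD (solvation model based on density) continuum model of toluene, at B3LYP-D3(BJ)/def2-SVP, in electronic energy: the two values count as about the same.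

Where does the step lead, then, with S2 on C4? The path ends with a reaction energy of 9.3 kcal/mol at B3LYP-D3(BJ)/def2-SVP in the gas phase, in electronic energy, between the minima at the two ends of the path. The calculation also finds a reaction energy of 0.5 kcal/mol at ωB97M-V/def2-TZVP//B3LYP-D3(BJ)/def2-SVP in the gas phase, in electronic energy, between the minima at the two ends of the path.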